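In `c1coc(/[CH:8]=[CH:5]/[CH2:1][SiH3:7])c1>>c1coc([C@@H:8]([SiH3:7])[CH:5]=[CH2:1])c1`, the silyl group on the left sits on C1, and the furan ring sits on C8. As drawn, from left to right, this step is a 1,3-silyl shift of an allylsilane. The reactant is a furan that bears a three-carbon chain at the ring carbon next to oxygen: C8 and C5 each carry one hydrogen and share a double bond, trans as drawn, and C1 is a methylene carbon that holds Si7 with its three hydrogens. The product bears the furan ring on C8, a stereocentre with four different partners: the ring, one hydrogen, Si7 and C5. C5 carries one hydrogen, and C1 is a terminal methylene end. On the product side, Si7-C8 is the new bond, and Si7-C1 is gone. C1-C5 rises to a double bond, and C5-C8 drops to a single bond. The geometries come from B3LYP-D3(BJ)/def2-SVP and stay the same at both levels; the energies are electronic, in the gas phase; by reaction energy is meant the difference between the reactant and the product, each at its lowest located minimum. From B3LYP/def2-SVP to B3LYP-D3(BJ)/def2-SVP this step's reaction energy goes from 9.7 kcal/mol to 8.0 kcal/mol; the shift is -1.7 kcal/mol. Among the 227 steps counted for this class, the median shift is -2.0 kcal/mol, with eight of ten between -2.8 kcal/mol and -0.7 kcal/mol; this step is among those counted and lies inside that span. Given a further step of the class, its reaction energy at B3LYP/def2-SVP less 2.0 kcal/mol stands for the one at B3LYP-D3(BJ)/def2-SVP, give or take 1.3 kcal/mol, as far as that span reaches from the median; that margin is on the change of level alone. On this step: 9.7 kcal/mol less 2.0 kcal/mol gives 7.7 kcal/mol; at B3LYP-D3(BJ)/def2-SVP the calculation gives 8.0 kcal/mol, a gap of 0.3 kcal/mol, inside the margin.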